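Take the step as drawn, with your eye on the groups at the reacting atoms: `C[C:2](C)=[CH:4][CH2:5][S@:9](C)=[N:3]C(=O)CC#N>>C[C:2](C)([CH:4]=[CH2:5])[N:3](C(=O)CC#N)[S:9]C`. As drawn, from left to right, this step is a [2,3] rearrangement of an allyl sulfilimine to an N-allyl sulfenamide.

What stands on each reacting atom on the left? C2 carries two methyl groups and is double-bonded to C4, which bears one hydrogen. C5 is a methylene carbon lying between C4 and S9. S9 carries a methyl group, has its configuration specified in the drawing, and is double-bonded to N3. N3 bears a cyanoacetyl group, attached through its carbonyl carbon.

And the molecule on the right? You are looking at a sulfenamide in which N3 has three neighbours: the carbonyl carbon of the cyanoacetyl group, S9 and C2. C2 is bonded to N3, to C4 and to two methyl groups. C4 and C5 make up a vinyl group, with C5 as its methylene end. S9 has two neighbours, N3 and its methyl group.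

Which bonds differ between the two sides? C2-N3 is the new bond, and C5-S9 is lost. C4-C5 rises to a double bond, and C2-C4 drops to a single bond. The sulfur-nitrogen bond is drawn double on the left and single on the right.

Each reaction energy is taken between the reactant and the product, each at its lowest located minimum; the energies are electronic, in the gas phase; the geometries come from B3LYP-D3(BJ)/def2-SVP and stay the same at both levels. This step's reaction energy reads -12.0 kcal/mol at M06-2X/def2-TZVP and -11.6 kcal/mol at ωB97M-V/def2-TZVP: a shift of +0.4 kcal/mol. Within the class, over 70 counted steps, the median shift is +1.2 kcal/mol and eight of ten fall between +0.4 kcal/mol and +1.8 kcal/mol; this step, one of those counted, lies at the lower end of that span. For a further step in this class, its reaction energy at M06-2X/def2-TZVP plus 1.2 kcal/mol stands for the one at ωB97M-V/def2-TZVP; 0.8 kcal/mol is the margin, as far as that span reaches from the median; that margin is on the change of level alone; in this class the margin exceeds half of the median shift (0.8 kcal/mol against 1.2 kcal/mol): eight of ten counted steps shift the same way, by anything from +0.4 kcal/mol to +1.8 kcal/mol, so the rule gives the direction rather than the size. On this step: -12.0 kcal/mol plus 1.2 kcal/mol gives -10.8 kcal/mol, where ωB97M-V/def2-TZVP gives -11.6 kcal/mol; the two values lie 0.8 kcal/mol apart, inside the margin; without the median shift the two values lie 0.4 kcal/mol apart: on this step the rule widens the gap.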